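Which bonds change, between which atoms, in the step `C[CH2:2][NH:7][CH2:1][CH:5](C)O>>C/[CH:2]=[NH+:7]\[CH2-:1].C[CH2:5]O`, and how high is its barrier? At the saddle point C5, H2, C2, N7 and C1 form a ring of five reacting atoms. This step is classed by the bonds that change in it: a carbon-hydrogen bond forms, a carbon-carbon bond breaks, a carbon-hydrogen bond breaks and a carbon-nitrogen single bond becomes a double bond; the other members are steps that start from one molecule, taken from two public data sets and computed anew, that share this pattern. Of a structure only the changing bonds, and which of them have an atom in common, decide on membership; 10 non-hydrogen atoms is the largest member's size. The reactant, `C[CH2:2][NH:7][CH2:1][CH:5](C)O`, is an amino alcohol with a chain on each side of N7, which also bears one hydrogen. On one side stands an ethyl group, whose methylene carbon C2 bears H2 and a methyl group. On the other side stands the methylene carbon C1, joined to C5, and C5 bears a methyl group, a hydroxyl group and one hydrogen. C2-H2 breaks and C5-H2 forms, with H2 as the atom that the two bonds share. C5-C1 breaks, which leaves two molecules. C2-N7 rises to a double bond. One product is ethanol, `C[CH2:5]O`, whose C5 now bears the former H2. The other product, `[CH2-:1]/[NH+:7]=[CH:2]\C`, carries two formal charges: a positive one on N7 and a negative one on C1, a methylene end. Its C2 bears the methyl group and one hydrogen. The two barriers told here count from the minimum at the reactant end of the path; in this class one molecule passes through the saddle point; all at B3LYP-D3(BJ)/def2-SVP in the gas phase, the geometries and harmonic frequencies too. A barrier with zero-point energy is the electronic barrier plus the change in the energy that vibrations retain at absolute zero. This step's barrier: 80.3 kcal/mol in electronic energy, 74.8 kcal/mol with zero-point energy; the correction is -5.5 kcal/mol. Counted over 69 of the class's steps, the correction has a median of -5.8 kcal/mol; the middle four fifths reach from -6.5 kcal/mol to -4.4 kcal/mol; the step told here lies inside that range. An estimate for a further step of the class: its electronic barrier with 5.8 kcal/mol taken off, give or take 1.4 kcal/mol; at least four counted steps in five bear that out. 80.3 kcal/mol less 5.8 kcal/mol leaves 74.5 kcal/mol; computed: 74.8 kcal/mol; the gap, 0.3 kcal/mol, lies inside the margin. On the same geometries the more reliable ωB97M-V/def2-TZVP gives this step an electronic barrier of 88.9 kcal/mol.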